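`C1O[C@H:7]1[C@@H:9]1N[C@@H:4]1[CH3:3]`

Let us start with the ring of atoms in which the bonds change: H7, C7, C9, C4, C3 and H3, six atoms closed into a ring at the saddle point. We draw the reactant, `C1O[C@H:7]1[C@@H:9]1N[C@@H:4]1[CH3:3]`, and trace that loop through it. C7 is the carbon of the oxygen ring that carries H7. C9 and C4 are the two carbons of the nitrogen ring, and C3 is the methyl carbon on C4, with H3 as one of its hydrogens.

Now we read the changes around the loop. C7-H7 breaks and C3-H3 breaks, and the two hydrogens leave as a pair, so H3-H7 forms. C4-C9 breaks, which opens the nitrogen ring while the nitrogen still holds C9 and C4. C3-C4 rises to a double bond, and C9-C7 rises to a double bond. What remains is `C=CNC=C1CO1`, with the oxygen ring still closed, beside `[H][H]`.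

Three bonds break and one forms, all in the same step. How high is the saddle point above the reactant minimum? And how does that number differ when other levels are put on the same optimised structures?

Before any energy goes on the board we fix our convention: what follows is electronic energy at B3LYP-D3(BJ)/def2-SVP in the gas phase wherever nothing else is named, with each barrier counted from the minimum at the reactant end of the path. For the climb itself the calculation finds a barrier of 79.9 kcal/mol in electronic energy above the minimum at the reactant end of the path at B3LYP-D3(BJ)/def2-SVP in the gas phase.

We go on down the board, one line at a time. The second line holds a barrier of 81.8 kcal/mol in electronic energy above the minimum at the reactant end of the path at B3LYP/def2-SVP//B3LYP-D3(BJ)/def2-SVP in the gas phase. The third line holds a barrier of 89.1 kcal/mol in electronic energy above the minimum at the reactant end of the path at M06-2X/def2-TZVP//B3LYP-D3(BJ)/def2-SVP in the gas phase. On the fourth line we write a barrier of 88.5 kcal/mol in electronic energy above the minimum at the reactant end of the path at ωB97M-V/def2-TZVP//B3LYP-D3(BJ)/def2-SVP in the gas phase.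

The reaction energies get their own corner of the board. For the step we write down a 31.6 kcal/mol reaction energy in electronic energy between the minima at the two ends of the path at B3LYP-D3(BJ)/def2-SVP in the gas phase. Beside it come a 29.9 kcal/mol reaction energy in electronic energy between the minima at the two ends of the path at B3LYP/def2-SVP//B3LYP-D3(BJ)/def2-SVP in the gas phase, a 37.6 kcal/mol reaction energy in electronic energy between the minima at the two ends of the path at M06-2X/def2-TZVP//B3LYP-D3(BJ)/def2-SVP in the gas phase and a 37.7 kcal/mol reaction energy in electronic energy between the minima at the two ends of the path at ωB97M-V/def2-TZVP//B3LYP-D3(BJ)/def2-SVP in the gas phase.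

Now the shifts in the barrier, in the same order. As for the dispersion term, at B3LYP-D3(BJ)/def2-SVP, in electronic energy, the D3(BJ) dispersion term lowers the barrier, counted from the minimum at the reactant end of the path, by 1.9 kcal/mol. Going from B3LYP-D3(BJ)/def2-SVP to M06-2X/def2-TZVP//B3LYP-D3(BJ)/def2-SVP, in electronic energy in the gas phase, raises the barrier, counted from the minimum at the reactant end of the path, by 9.2 kcal/mol. Going from B3LYP-D3(BJ)/def2-SVP to ωB97M-V/def2-TZVP//B3LYP-D3(BJ)/def2-SVP, in electronic energy in the gas phase, raises the barrier, counted from the minimum at the reactant end of the path, by 8.6 kcal/mol.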